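What can be read off the drawing alone? `CC(=O)N[c:4]1o[cH:6][cH:1][cH:5]1.CC(=O)OC[CH:7]=[O:2]>>CC(=O)N[C@@:4]12O[C@@H:6]([CH:1]=[CH:5]1)[O:2][C@@H:7]2COC(C)=O`. C4 carries the acetylamino nitrogen and is bonded to the oxygen of the five-membered ring; C6, the other carbon next to that oxygen, carries a hydrogen. In the second molecule C7 is the aldehyde carbon, with O2 double-bonded to it and the acetoxymethyl group on it. Two bonds must form: C4-C7 and C6-O2. C7-O2 drops to a single bond, C4-C5 and C1-C6 drop to single bonds, and C5-C1 rises to a double bond.

The step drawn here, read from left to right, is a hetero-Diels-Alder reaction of a diene with a heterodienophile.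

A sceptic asks next where any number for this step comes from. The saddle point and the minima on both sides were optimised at B3LYP-D3(BJ)/def2-SVP in gas phase, and every other level here is a single point on those geometries. At that saddle point the reacting atoms form a ring of six atoms, and its shape is exo, with the acetoxymethyl group as the reference. How high is the barrier of this one saddle point? How far does that number depend on the level named with it? What sign does the reaction energy carry at each level?

Unless something else is named, an energy here is an electronic energy at B3LYP-D3(BJ)/def2-SVP in the gas phase and a barrier is counted from the separated molecules.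

What has to be known to begin with is the shift that each single point brings. Taking the levels one by one, in electronic energy in the gas phase, the change from B3LYP-D3(BJ)/def2-SVP to B3LYP/6-31G(d)//B3LYP-D3(BJ)/def2-SVP raises the barrier, counted from the separated molecules, by 7.2 kcal/mol. The next level meets the same question, and in electronic energy in the gas phase, the change from B3LYP-D3(BJ)/def2-SVP to B3LYP-D3(BJ)/6-31G(d)//B3LYP-D3(BJ)/def2-SVP lowers the barrier, counted from the separated molecules, by 1.5 kcal/mol. Now comes a change of functional as well: in electronic energy in the gas phase, the change from B3LYP-D3(BJ)/def2-SVP to ωB97X-D/6-311+G(d,p)//B3LYP-D3(BJ)/def2-SVP raises the barrier, counted from the separated molecules, by 4.5 kcal/mol. The last level shares its functional with the one before it: in electronic energy in the gas phase, the change from B3LYP-D3(BJ)/def2-SVP to ωB97X-D/def2-TZVP//B3LYP-D3(BJ)/def2-SVP raises the barrier, counted from the separated molecules, by 6.3 kcal/mol.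

Shifts alone leave the barriers themselves open. How high is the barrier from the geometry's own level? The calculation puts the step at a barrier of 16.9 kcal/mol at B3LYP-D3(BJ)/def2-SVP in the gas phase, in electronic energy, above the separated molecules. The first single point brings a barrier of 24.1 kcal/mol at B3LYP/6-31G(d)//B3LYP-D3(BJ)/def2-SVP in the gas phase, in electronic energy, above the separated molecules. Next comes a barrier of 15.4 kcal/mol at B3LYP-D3(BJ)/6-31G(d)//B3LYP-D3(BJ)/def2-SVP in the gas phase, in electronic energy, above the separated molecules. The third single point yields a barrier of 21.4 kcal/mol at ωB97X-D/6-311+G(d,p)//B3LYP-D3(BJ)/def2-SVP in the gas phase, in electronic energy, above the separated molecules. The fourth yields a barrier of 23.2 kcal/mol at ωB97X-D/def2-TZVP//B3LYP-D3(BJ)/def2-SVP in the gas phase, in electronic energy, above the separated molecules.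

Now the reaction energies, taken in the same order. The step has a -0.5 kcal/mol reaction energy at B3LYP-D3(BJ)/def2-SVP in the gas phase, in electronic energy, between the separate, relaxed molecules of the two sides. The first single point brings a 5.9 kcal/mol reaction energy at B3LYP/6-31G(d)//B3LYP-D3(BJ)/def2-SVP in the gas phase, in electronic energy, between the separate, relaxed molecules of the two sides. Next comes a -2.8 kcal/mol reaction energy at B3LYP-D3(BJ)/6-31G(d)//B3LYP-D3(BJ)/def2-SVP in the gas phase, in electronic energy, between the separate, relaxed molecules of the two sides. The third single point yields a -0.9 kcal/mol reaction energy at ωB97X-D/6-311+G(d,p)//B3LYP-D3(BJ)/def2-SVP in the gas phase, in electronic energy, between the separate, relaxed molecules of the two sides. The fourth yields a 0.6 kcal/mol reaction energy at ωB97X-D/def2-TZVP//B3LYP-D3(BJ)/def2-SVP in the gas phase, in electronic energy, between the separate, relaxed molecules of the two sides. Outside that comparison, ωB97M-V/def2-TZVP, which benchmarks usually find more accurate, gives this step a barrier of 20.3 kcal/mol and a reaction energy of -3.7 kcal/mol on the same geometries. In electronic energy the step is therefore downhill, not uphill.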